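The reaction as drawn is `C=CC[N:3]=[N+:9]=[N-:8].CN(C)/[CH:7]=[CH:1]/C#N>>C=CC[N:3]1[N:9]=[N:8][C@H:7](N(C)C)[C@H:1]1C#N`. On the left, the azide chain runs N3, N9, N8, with an allyl group on N3, a formal positive charge on N9 and a formal negative charge on the terminal N8. In the alkene, the double bond C1-C7 joins C1, which bears a cyano group, to C7, which bears a dimethylamino group; each of these carbons also carries one hydrogen, and the two groups are drawn on opposite sides of the double bond. On the right, N3 is bonded to C1 and N8 is bonded to C7. The product holds a five-membered ring of three nitrogen atoms and two carbon atoms, and it carries no formal charges. The allyl group remains on N3, with its own carbon-carbon double bond untouched; the cyano group stands on the neighbouring C1, and the dimethylamino group stands on C7, next to N8. N9 lies between N3 and N8 in the ring, so the three nitrogen atoms of the azide stay linked in one chain. C1 and C7 are the two ring carbons, and both are drawn as stereocentres. Two bonds form, N3-C1 and N8-C7. C1-C7 drops to a single bond, and so does N3-N9. The step drawn here, read from left to right, is a 1,3-dipolar cycloaddition of an azide to an alkene.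

The drawing leaves two matters open: how high the transition state stands, and where on the path it lies. The setting, unless another is named: electronic energy, B3LYP-D3(BJ)/def2-SVP, the gas phase, with a barrier measured from the complex of the two partners. Here charges are IAO charges and bond orders are Wiberg bond orders in the IAO basis. The atoms to watch along the path are N3 with C1 and N8 with C7, the pairs that are bonded in the ring. 24% into the stretch of the path in which the bonds change, the electronic energy at B3LYP-D3(BJ)/def2-SVP in the gas phase stands at 23.4 kcal/mol above the complex of the two partners; N3-C1 is 2.26 Å long (bond order 0.15), N8-C7 is 2.34 Å long (0.16).

Where does the transition state lie? 49% of the stretch of the path in which the bonds change lies before the transition state. How far have the bond changes come there? Judged by how far the bond changes have come at the transition state, 42% on average (under 40% early, over 60% late), the transition state is central; the per cent of the stretch says where it lies on the way, which is another measure. How high does the transition state stand? The calculation gives a 29.2 kcal/mol barrier in electronic energy above the complex of the two partners at B3LYP-D3(BJ)/def2-SVP in the gas phase. Beside it stands a 32.4 kcal/mol barrier in electronic energy above the complex of the two partners at ωB97M-V/def2-TZVP//B3LYP-D3(BJ)/def2-SVP in the gas phase. Along the path the bonds change in one stage.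

The same four atoms, N3, C1, N8 and C7, come under view once more. 99% into the stretch of the path in which the bonds change, the electronic energy at B3LYP-D3(BJ)/def2-SVP in the gas phase stands at 2.2 kcal/mol above the complex of the two partners; N3-C1 is 1.52 Å long (bond order 0.93), N8-C7 is 1.60 Å long (0.87). The path goes on beyond the point at 99% of that stretch: the energy there is still 5.8 kcal/mol above the minimum at the product end of the path. The step has a reaction energy of -3.6 kcal/mol in electronic energy between the minima at the two ends of the path at B3LYP-D3(BJ)/def2-SVP in the gas phase. B3LYP-D3(BJ)/def2-SVP puts this step's reaction energy too high: on the same geometries ωB97M-V/def2-TZVP gives -11.0 kcal/mol.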